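Read as drawn, the pair shares one partner and differs in the other. In `C[N-:3][N+:4]#[C:9]C(F)(F)F` the terminal nitrogen N3 carries a methyl group and a formal negative charge, N4 carries a formal positive charge, and C9 carries the trifluoromethyl group. The alkenes `[CH2:5]=[C:8](C)[N+](=O)[O-]` and `[CH2:5]=[C:8](C)C` each have a methylene end, C5, and a carbon C8 that bears one methyl group. The one change is the second group on C8: nitro in one member, methyl in the other. It therefore sits directly on an atom that gains a bond. Two bonds form in both reactions, C9-C8 and N3-C5, and C8-C5 drops to a single bond while N4-C9 drops from a triple to a double bond. The products are `CN1C[C@@](C)([N+](=O)[O-])C(C(F)(F)F)=N1` and `CN1CC(C)(C)C(C(F)(F)F)=N1`.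

From the structures alone, one would expect the nitro group to be the decisive feature. The forecaster reasoned that the filled orbital of the nitrogen end would meet a low-lying empty orbital on the alkene. It expected the nitro alkene to offer such an orbital, with a large coefficient on C5, while the methyl alkene would offer only a high one. The forecaster expected negative charge to build on C8 once N3-C5 led. The nitro group should stabilise that charge directly, and a methyl group should destabilise it. The forecaster concluded that the nitro member should have the lower barrier, and that a definite gap should separate the two.

Barriers are counted from the separated molecules; unless something else is named they are given in electronic energy, in the gas phase, at ωB97M-V/def2-TZVP//B3LYP-D3(BJ)/def2-SVP. The blind forecast that the nitro member would have the lower barrier holds: the barrier in electronic energy above the separated molecules at ωB97M-V/def2-TZVP//B3LYP-D3(BJ)/def2-SVP in the gas phase for the nitro member, 6.4 kcal/mol, is lower than that for the methyl member, 9.3 kcal/mol. As for the size of the difference, the blind forecast of 4.0 kcal/mol for the gap by which the nitro member would lie below the other, both barriers taken in electronic energy above the separated molecules at ωB97M-V/def2-TZVP//B3LYP-D3(BJ)/def2-SVP in the gas phase, came out 1.1 kcal/mol too large, which counts as a hit. In the calculation, the barrier in electronic energy above the separated molecules at ωB97M-V/def2-TZVP//B3LYP-D3(BJ)/def2-SVP in the gas phase of the nitro member lies 2.9 kcal/mol below that of the methyl member.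

At the transition state the reacting atoms form a ring of five atoms in both members. By bond order is meant the Wiberg bond order in the IAO basis, by charge the IAO charge, at B3LYP-D3(BJ)/def2-SVP. The varied group stands on C8. The next bond to ask about is C9-C8, with N3-C5 beside it at the other end of the alkene. N3-C5 and C9-C8 are about equally far along at the transition state of the nitro member. The transition state is early in both members. Across the pair, the two members are about the same in the mean share of their change in bond order that the two forming bonds have made, the charge on N3, the charge on C8 and the synchronicity, all at the transition state.

What remains to compare lies at the other two carbons of the forming ring. At the methylene end, the charge on C5 at the transition state of the methyl member, -0.29 e, is more negative than that at the transition state of the nitro member, -0.26 e. The carbon bearing the trifluoromethyl group shows a charge of -0.09 e on C9 at the transition state of the methyl member, beside a charge of -0.07 e on C9 at the transition state of the nitro member.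

At the end of the step stands the five-membered ring, and the reaction energy in electronic energy between the separate, relaxed molecules of the two sides at ωB97M-V/def2-TZVP//B3LYP-D3(BJ)/def2-SVP in the gas phase for the nitro member, -70.5 kcal/mol, is higher than that for the methyl member, -73.0 kcal/mol.

How far the effect hangs on the method is for the reader to judge from one further pair of barriers. The barrier in electronic energy above the separated molecules at B3LYP-D3(BJ)/def2-SVP in the gas phase for the nitro member, 1.1 kcal/mol, is lower than that for the methyl member, 3.9 kcal/mol.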